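Which groups sit at the carbons bound to nitrogen in `C[C@H:9]1[CH:8]=[C:7](c2ccccc2Cl)[CH2:3][N:5]=[N:2]1`? The six-membered ring holds N2 and N5 joined by a double bond. C9, on N2, carries a methyl group and one hydrogen and is a stereocentre. C3, on N5, is a methylene carbon. Beside C3 stands C7, which bears an ortho-chlorophenyl group and is double-bonded to C8, and C8 carries one hydrogen and closes the chain to C9.

Where does the reaction take these atoms? The step as drawn is `C[C@H:9]1[CH:8]=[C:7](c2ccccc2Cl)[CH2:3][N:5]=[N:2]1>>C/[CH:9]=[CH:8]/[C:7](c1ccccc1Cl)=[CH2:3].[N:5]#[N:2]`. The step drawn here, read from left to right, is a retro-Diels-Alder loss of dinitrogen from a 3,6-dihydropyridazine to a diene.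

Which bonds break? Two: C9-N2 breaks, and C3-N5 breaks. N2 and N5 leave as dinitrogen, `N#N`.

What becomes of the bonds that remain? N5-N2 rises to a triple bond. C9-C8 rises to a double bond, C7-C3 rises to a double bond, and C8-C7 drops to a single bond.

What does the carbon chain look like at the end? The diene `[CH2:3]=[C:7](/[CH:8]=[CH:9]/C)c1ccccc1Cl` is open-chain, with a methylene end at C3 and the methyl group trans to C7 across C9-C8. The stereocentre at C9 is gone.

Every structure stays as optimised in the gas phase; a solvent model changes the energy alone; each barrier stands above the reactant at its lowest located minimum; all barriers rest on electronic energies from B3LYP-D3(BJ)/def2-SVP. For this step the calculation gives a barrier of 11.5 kcal/mol in a conductor-like polarizable continuum model of acetonitrile and of 12.0 kcal/mol in the SMD (solvation model based on density) continuum model of acetonitrile, a shift of +0.5 kcal/mol with the change of model. Taking the 345 counted steps of the class together, eight of ten shifts lie from +0.5 kcal/mol to +0.9 kcal/mol, around a median of +0.7 kcal/mol; this step, itself counted, lies at the lower edge of that span. When a further step of the class is taken up, to get the barrier in the SMD model of acetonitrile, add 0.7 kcal/mol to the one in the conductor-like model of acetonitrile; the margin on that is 0.2 kcal/mol, the span's greatest distance from the median; the margin is on the shift alone, not on how true either model is. For the step at hand, 11.5 kcal/mol plus 0.7 kcal/mol gives 12.2 kcal/mol; the calculation in the SMD model of acetonitrile gives 12.0 kcal/mol, a distance of 0.2 kcal/mol, inside the margin; with nothing added the gap would be 0.5 kcal/mol.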